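`Br[c:5]1o[cH:7][cH:3][cH:2]1.CO/[CH:4]=[CH:8]/C#N>>CO[C@H:4]1[C@@:5]2(Br)O[C@H:7]([CH:3]=[CH:2]2)[C@@H:8]1C#N`

`CO[c:5]1o[cH:7][cH:3][cH:2]1.CO/[CH:4]=[CH:8]/C#N>>CO[C@:5]12O[C@H:7]([CH:3]=[CH:2]1)[C@H:8](C#N)[C@H:4]2OC`

The two reactions shown share their class: either one, taken from left to right as drawn, is a Diels-Alder reaction.

The two reactions differ at one position: C5 of the furan ring bears a bromine atom in the bromo member and a methoxy group in the methoxy member. On the left-hand side of each stand two separate molecules: that substituted furan, whose ring holds C5, C2, C3, C7 and the ring oxygen, and an alkene with the double bond C4-C8, a methoxy group on C4 and a cyano group on C8. On the right-hand side stands one molecule, built on a six-membered carbon ring of C5, C2, C3, C7, C8 and C4, with the former furan oxygen bridging C5 and C7. In both members the right-hand side has two bonds that the left-hand side lacks, C5-C4 and C7-C8. No link between two atoms is gone outright. Each of C4-C8, C5-C2 and C3-C7 drops to a single bond, and C2-C3 rises to a double bond. On both sides the changed group is bonded directly to C5, an atom whose bonds change: C5 is an end of the new bond C5-C4 and of C5-C2.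

Which member has the lower, that is the more negative, reaction energy is said only for differences above 1.0 kcal/mol; what is compared throughout is the reaction energy at B3LYP-D3(BJ)/def2-SVP in the gas phase; structures are not part of the comparison: reactants and products are those of B3LYP-D3(BJ)/def2-SVP, and so are the harmonic frequencies; both reaction energies are defined alike: the difference between the separate, relaxed molecules of the two sides, with the left-hand side subtracted; the conditions behind a free energy are an ideal gas at 1 atm for each molecule, and 298.15 K; both reactions join two molecules into one; the entropy lost with the free motion of two molecules enters only the free energy, with a plus sign.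

The bromo member has a reaction energy of -2.6 kcal/mol in electronic energy, the methoxy member one of -4.1 kcal/mol, so that the methoxy member lies 1.5 kcal/mol lower.

For the reaction energy in free energy the calculation returns 13.7 kcal/mol for the bromo member and 12.2 kcal/mol for the methoxy member; the methoxy member's reaction energy is the lower of the two, by 1.5 kcal/mol.

Subtracting the bromo member's reaction energy from the methoxy member's gives the energy of a formal exchange: the methoxy member's reaction forwards, the bromo member's backwards.

As the kind of energy changes, the bromo member's reaction energy shifts by +16.3 kcal/mol, the methoxy member's by +16.3 kcal/mol; the difference is -1.5 kcal/mol both times: unchanged to the tenth.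

For 3,577 pairs from 3,821 reactions of the class, 0.4 kcal/mol is the median size of a difference's change, 18.9 kcal/mol that of a reaction energy's shift; in eight pairs out of ten the change is 0.8 kcal/mol or less; 2,301 pairs can be ranked in electronic energy, and in free energy the ranking is unchanged in 2,071, reversed in none and lost, as too close, in 230; that count includes this pair.

On a further pair from this class, take the difference as it stands in electronic energy and use that value in free energy: eight pairs out of ten stay within 0.8 kcal/mol; the lower member stays the lower in 2,071 of 2,301 pairs that can be ranked; the 0.4 kcal/mol of a difference compares with 18.9 kcal/mol for a reaction energy on its own: at least double; what is measured is the change of the kind of energy, not the error of the harmonic treatment.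

In this pair the difference is the same to the tenth at both settings, within the rule's 0.8 kcal/mol; the methoxy member stays the lower member, in electronic energy and in free energy.

How often such an estimate holds was counted on some computed cases of the class; for further cases it may hold less often.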